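The 2-furyl member: `C[C:3](=O)[O:7]/[CH:9]=[N:2]/c1ccco1>>C[C:3](=O)[N:2](c1ccco1)[CH:9]=[O:7]`

The isopropyl member: `CC(C)/[N:2]=[CH:9]/[O:7][C:3](C)=O>>CC(C)[N:2]([C:3](C)=O)[CH:9]=[O:7]`

Taken from left to right as drawn, the one reaction is a Mumm rearrangement and so is the other.

Both members share four labelled atoms: C3, O7, C9 and N2. On the left-hand side of each stands one molecule, an acetyl group whose carbonyl carbon C3 is bonded to O7, with O7 bonded to C9, a carbon with one hydrogen that is double-bonded to N2. On the right-hand side of each stands one molecule too: N2 now carries the acetyl group on C3 and a formyl group made of C9 and O7. The right-hand side has a new bond N2-C3, and O7-C3 is lost. C9-O7 rises to a double bond, and C9-N2 drops to a single bond. The one thing changed from member to member is the group on N2: a 2-furyl group in the 2-furyl member, an isopropyl group in the isopropyl member. That group sits directly on N2, one of the atoms whose bonds change, on the left-hand side and on the right-hand side alike. The 2-furyl group is a five-membered ring with one oxygen, joined through a ring carbon next to that oxygen. The isopropyl group is joined through a carbon with two methyl groups.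

The same structures, optimised at B3LYP-D3(BJ)/def2-SVP, are used for both kinds of energy, and the harmonic frequencies come from that level; the four reaction energies are computed at B3LYP-D3(BJ)/def2-SVP for the gas phase; two reaction energies within 1.0 kcal/mol of each other are too close to call; otherwise the more negative one is named as the lower; a reaction energy is, for both members, the difference between the reactant and the product, each at its lowest located minimum, left-hand side subtracted from right-hand side; the conditions behind a free energy are an ideal gas at 1 atm for each molecule, and 298.15 K.

In electronic energy the reaction energy of the 2-furyl member is -11.6 kcal/mol and that of the isopropyl member -16.6 kcal/mol; the isopropyl member's reaction energy is the lower of the two, by 5.0 kcal/mol.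

In free energy the 2-furyl member shows a reaction energy of -10.2 kcal/mol, the isopropyl member one of -14.5 kcal/mol: the isopropyl member is lower in reaction energy by 4.3 kcal/mol.

The difference, the isopropyl member's reaction energy less the 2-furyl member's, is what a formal exchange would cost or give: the isopropyl member's reaction forwards together with the 2-furyl member's backwards.

On going from electronic energy to free energy the reaction energy of the 2-furyl member shifts by +1.4 kcal/mol, the one of the isopropyl member by +2.1 kcal/mol; the difference between the two changes by 0.7 kcal/mol, from -5.0 kcal/mol to -4.3 kcal/mol.

In this class, where 136 pairs of 109 reactions are counted, 0.6 kcal/mol is the median size of a difference's change, 1.6 kcal/mol that of a reaction energy's shift; in eight pairs out of ten the change is 1.0 kcal/mol or less; ranking is possible in electronic energy for 96 pairs: in free energy the ranking comes out the same in 91, opposite in none, too close to call in 5; this pair was itself counted.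

In the case of one more pair from this class, the difference in electronic energy serves as the estimate in free energy, to within 1.0 kcal/mol eight times out of ten; of the 96 ranked pairs the ranking survives in 91; for a single reaction energy the median shift is 1.6 kcal/mol, two times the difference's 0.6 kcal/mol or more; agreement between the two settings is counted; the accuracy of the harmonic treatment is a separate matter.

This pair: a change of 0.7 kcal/mol in the difference, within the 1.0 kcal/mol that covers eight pairs in ten; the ranking is the same both times: the isopropyl member lies lower in electronic energy and in free energy.

How often such an estimate holds was counted on some computed cases of the class; for further cases it may hold less often.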